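Two bonds form in `[BH3-:7][NH3+:8].Fc1ccc([C:5](C2CC2)=[O:3])cc1>>[BH2:7][NH2:8].Fc1ccc([C@H:5](C2CC2)[OH:3])cc1`, H8-O3 and H7-C5, and two break, H8-N8 and B7-H7. As drawn, from left to right, this step is a transfer of two hydrogens from an amine borane to a carbonyl group. The amine borane `[BH3-:7][NH3+:8]` consists of B7 and N8 joined by a single bond, with a formal negative charge on B7 and a formal positive charge on N8. B7 bears three hydrogens, H7 among them, and N8 bears three, H8 among them. The carbonyl partner `[O:3]=[C:5](c1ccc(F)cc1)C1CC1` is a ketone: C5 is double-bonded to O3 and carries a cyclopropyl ring of three carbons and a benzene ring with fluorine para to C5. The two hydrogens that move start on neighbouring atoms, B7 and N8, and end on neighbouring atoms, C5 and O3. C5-O3 drops to a single bond, and the alcohol `[OH:3][C@H:5](c1ccc(F)cc1)C1CC1` has a new hydroxyl group at O3 and a stereocentre at C5, which now bears the former H7. The second product, `[BH2:7][NH2:8]`, has two hydrogens each on B7 and N8 and carries no formal charges. Both barriers are electronic energies in the gas phase, counted from the separated molecules, on geometries from B3LYP-D3(BJ)/def2-SVP. 3.7 kcal/mol at B3LYP-D3(BJ)/def2-SVP, 8.9 kcal/mol at ωB97M-V/def2-TZVP: this step's barrier moves by +5.2 kcal/mol between the two. In its class, 53 steps computed alike, the same change comes to +5.4 kcal/mol in the median and to between +5.1 kcal/mol and +6.2 kcal/mol in eight of ten: this step lies inside that span. For a next step of this class computed alike, add the class's median to its barrier at B3LYP-D3(BJ)/def2-SVP and allow 0.8 kcal/mol either way for the barrier at ωB97M-V/def2-TZVP: the sum lay that near in eight of ten or more of the steps counted. This step's own barriers, 3.7 kcal/mol at B3LYP-D3(BJ)/def2-SVP and 8.9 kcal/mol at ωB97M-V/def2-TZVP, differ by 5.2 kcal/mol; the class's median added gives a sum of 9.1 kcal/mol, 0.2 kcal/mol away: within the allowance. This step belongs to the 53 steps counted.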